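`O=[C:8]1[CH:1]=[CH:9][C@@:5]1(F)c1ccco1`

Student: How much does the barrier of this step depend on the level of theory I pick?

Tutor: Let us begin with the drawing and read the atoms before any energy. The reactant contains a four-membered carbon ring. Going round it, we meet C8, C1, C9 and C5. C8 carries the carbonyl oxygen. C5 carries a fluorine and a furan ring, which is attached through one of its carbons. C1 and C9 each carry one hydrogen and are joined by a double bond. Written out in full, the step is `O=[C:8]1[CH:1]=[CH:9][C@@:5]1(F)c1ccco1>>O=[C:8]=[CH:1]/[CH:9]=[C:5](/F)c1ccco1`. As drawn, from left to right, this step is an electrocyclic ring opening of a cyclobutenone to a vinylketene.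

Now compare the two sides. C8-C5 breaks, so the four-membered ring is gone in the product. C8-C1 rises to a double bond, and C8 then has two double bonds, one to oxygen and one to C1. C9-C5 rises to a double bond. C1-C9 drops to a single bond. The fluorine and the furan ring remain on C5.

Now to your question. The saddle point and the minima on both sides were optimised at B3LYP-D3(BJ)/def2-SVP, and every other level here is a single point on those geometries. What does each of the other levels do to the barrier? How high is the barrier at each of them? And what energy separates the two ends of the path?

Keep one convention in mind: what follows is electronic energy at B3LYP-D3(BJ)/def2-SVP in the gas phase wherever nothing else is named, with each barrier counted from the minimum at the reactant end of the path.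

For a start, at B3LYP-D3(BJ)/def2-SVP, in electronic energy, the D3(BJ) dispersion term moves the barrier, counted from the minimum at the reactant end of the path, by 0.6 kcal/mol, which counts as about the same. Turning to a different basis set, set against B3LYP-D3(BJ)/def2-SVP, B3LYP-D3(BJ)/6-31G(d)//B3LYP-D3(BJ)/def2-SVP moves the barrier, counted from the minimum at the reactant end of the path, by 0.4 kcal/mol, which counts as about the same, both in electronic energy in the gas phase. Two further levels differ from the geometry's own in both functional and basis set. For the first of them, set against B3LYP-D3(BJ)/def2-SVP, M06-2X/6-311+G(d,p)//B3LYP-D3(BJ)/def2-SVP raises the barrier, counted from the minimum at the reactant end of the path, by 4.0 kcal/mol, both in electronic energy in the gas phase. For the second, set against B3LYP-D3(BJ)/def2-SVP, PBE0-D3(BJ)/def2-TZVP//B3LYP-D3(BJ)/def2-SVP raises the barrier, counted from the minimum at the reactant end of the path, by 1.9 kcal/mol, both in electronic energy in the gas phase.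

With the shifts in hand, the barriers themselves come next, in the same order of levels. With the saddle point and the minima on both sides kept as optimised at B3LYP-D3(BJ)/def2-SVP, the barrier in electronic energy above the minimum at the reactant end of the path in the gas phase comes to 21.3 kcal/mol at B3LYP-D3(BJ)/def2-SVP, 21.8 kcal/mol at B3LYP/def2-SVP, 21.7 kcal/mol at B3LYP-D3(BJ)/6-31G(d), 25.3 kcal/mol at M06-2X/6-311+G(d,p) and 23.1 kcal/mol at PBE0-D3(BJ)/def2-TZVP.

Your last question concerns the two ends of the path, taken through the levels in that same order. The calculation starts from a reaction energy in electronic energy between the minima at the two ends of the path at B3LYP-D3(BJ)/def2-SVP in the gas phase that comes to -12.9 kcal/mol. Beside it stands a reaction energy in electronic energy between the minima at the two ends of the path at B3LYP/def2-SVP//B3LYP-D3(BJ)/def2-SVP in the gas phase that comes to -12.5 kcal/mol. Then comes a reaction energy in electronic energy between the minima at the two ends of the path at B3LYP-D3(BJ)/6-31G(d)//B3LYP-D3(BJ)/def2-SVP in the gas phase that comes to -10.4 kcal/mol. After that we have a reaction energy in electronic energy between the minima at the two ends of the path at M06-2X/6-311+G(d,p)//B3LYP-D3(BJ)/def2-SVP in the gas phase that comes to -8.2 kcal/mol. The list closes with a reaction energy in electronic energy between the minima at the two ends of the path at PBE0-D3(BJ)/def2-TZVP//B3LYP-D3(BJ)/def2-SVP in the gas phase that comes to -7.8 kcal/mol.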